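`CC(=O)[CH2:4][C@H:1](c1ccccc1)[O:5][C:3](C)=[O:9]`

The question is how high the barrier of the step below is, and how that height depends on where the count starts, on the level of theory and on the solvent.

C1 carries a phenyl ring and the ester oxygen O5. The ester carbon C3 bears O5, the carbonyl oxygen O9 and a methyl group. C4, bonded to C1, carries H4 and an acetyl group. The reaction as drawn is `CC(=O)[CH2:4][C@H:1](c1ccccc1)[O:5][C:3](C)=[O:9]>>CC(=O)/[CH:4]=[CH:1]\c1ccccc1.C[C:3](=[O:5])[OH:9]`. As drawn, from left to right, this step is an ester pyrolysis (syn elimination of an acid from a carboxylic or carbonic ester).

H4-O9 forms, while H4-C4 and C1-O5 break. C4-C1 rises to a double bond, O5-C3 rises to a double bond, and C3-O9 drops to a single bond. At the transition state the reacting atoms form a ring of six atoms. There the carbonyl of the acetyl group on C4 lies s-cis to the forming C4-C1 double bond.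

The forecaster reasoned that negative character developing on C4 should spread into the ketone. It reasoned that the phenyl ring should ease the positive character developing on C1. Both effects were expected to bring the barrier beneath that of a plain alkyl acetate. The forecaster argued that the cis path should force the phenyl and acetyl groups toward each other, and that this should cancel part of the benefit.

For the reaction energy, the forecaster reasoned that exchanging a carbon-hydrogen and a carbon-oxygen sigma bond for a carbon-carbon pi bond and an oxygen-hydrogen bond should cost energy. It expected conjugation of the new double bond to recover part of that cost. It thought that twisting in the cis geometry should weaken the phenyl conjugation. The products were expected to stay clearly above the reactant.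

Energies are given in electronic energy at ωB97M-V/def2-TZVP//B3LYP-D3(BJ)/def2-SVP in the gas phase, unless something else is named, and a barrier is counted from the reactant at its lowest located minimum. The calculation finds a barrier in electronic energy above the reactant at its lowest located minimum at ωB97M-V/def2-TZVP//B3LYP-D3(BJ)/def2-SVP in the gas phase that comes to 47.1 kcal/mol. The blind forecast of 38.0 kcal/mol for the barrier in electronic energy above the reactant at its lowest located minimum at ωB97M-V/def2-TZVP//B3LYP-D3(BJ)/def2-SVP in the gas phase lies 9.1 kcal/mol under the calculated value.

The minimum at the reactant end of the path is a starting point of its own, and from it the step has a barrier in electronic energy above the minimum at the reactant end of the path at ωB97M-V/def2-TZVP//B3LYP-D3(BJ)/def2-SVP in the gas phase that comes to 40.1 kcal/mol.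

Next comes the level of theory. With the saddle point and the minima on both sides kept as optimised at B3LYP-D3(BJ)/def2-SVP, the barrier in electronic energy above the reactant at its lowest located minimum in the gas phase comes to 40.2 kcal/mol at B3LYP-D3(BJ)/def2-SVP, 49.9 kcal/mol at M06-2X/6-311+G(d,p), 52.6 kcal/mol at M06-2X/6-31G(d), 46.1 kcal/mol at ωB97X-D/6-311+G(d,p) and 47.1 kcal/mol at ωB97M-V/def2-TZVP. Each single-point level has its own shift against the level of the geometries. In electronic energy in the gas phase, the change from B3LYP-D3(BJ)/def2-SVP to M06-2X/6-31G(d)//B3LYP-D3(BJ)/def2-SVP raises the barrier, counted from the reactant at its lowest located minimum, by 12.4 kcal/mol. In electronic energy in the gas phase, the change from B3LYP-D3(BJ)/def2-SVP to M06-2X/6-311+G(d,p)//B3LYP-D3(BJ)/def2-SVP raises the barrier, counted from the reactant at its lowest located minimum, by 9.7 kcal/mol. In electronic energy in the gas phase, the change from B3LYP-D3(BJ)/def2-SVP to ωB97X-D/6-311+G(d,p)//B3LYP-D3(BJ)/def2-SVP raises the barrier, counted from the reactant at its lowest located minimum, by 5.9 kcal/mol.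

Continuum models of solvent are the last thing varied. Going from the gas phase to a conductor-like polarizable continuum model of toluene at B3LYP-D3(BJ)/def2-SVP, in electronic energy, moves the barrier, counted from the reactant at its lowest located minimum, by 0.5 kcal/mol, which counts as about the same, and going from the gas phase to the SMD (solvation model based on density) continuum model of toluene at B3LYP-D3(BJ)/def2-SVP, in electronic energy, moves the barrier, counted from the reactant at its lowest located minimum, by 0.3 kcal/mol, which counts as about the same. Going from the gas phase to a conductor-like polarizable continuum model of acetonitrile at B3LYP-D3(BJ)/def2-SVP, in electronic energy, moves the barrier, counted from the reactant at its lowest located minimum, by 0.9 kcal/mol, which counts as about the same, and going from the gas phase to the SMD (solvation model based on density) continuum model of acetonitrile at B3LYP-D3(BJ)/def2-SVP, in electronic energy, moves the barrier, counted from the reactant at its lowest located minimum, by 0.6 kcal/mol, which counts as about the same.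

What remains is where the step leads. The path has a 3.3 kcal/mol reaction energy in electronic energy between the minima at the two ends of the path at B3LYP-D3(BJ)/def2-SVP in the gas phase. The step shows a 6.5 kcal/mol reaction energy in electronic energy between the minima at the two ends of the path at ωB97M-V/def2-TZVP//B3LYP-D3(BJ)/def2-SVP in the gas phase. The calculation adds a 19.0 kcal/mol reaction energy in electronic energy between the separate, relaxed molecules of the two sides at ωB97M-V/def2-TZVP//B3LYP-D3(BJ)/def2-SVP in the gas phase. The blind forecast of 12.0 kcal/mol for the reaction energy in electronic energy between the separate, relaxed molecules of the two sides at ωB97M-V/def2-TZVP//B3LYP-D3(BJ)/def2-SVP in the gas phase lies 7.0 kcal/mol under the calculated value.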